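The question is how high the barrier of `CCC[C@@:9]1(CC)[CH2:5][C:2](=O)[O:1]1>>CCC[C:9](CC)=[CH2:5].O=[C:2]=[O:1]` is, how long the two breaking bonds are at the transition state, and where along the path that transition state lies. The forecaster reasoned that opening a four-membered ring and releasing a very stable carbon dioxide molecule would be the main gains of this step. As drawn, from left to right, this step is a loss of carbon dioxide from a beta-lactone ([2+2] cycloreversion to an alkene). As drawn, O1, C2, C5 and C9 make up the ring, C2 carries the carbonyl oxygen, C5 is a methylene carbon, and C9 carries a propyl group and an ethyl group. C5-C2 breaks and C9-O1 breaks, C5-C9 rises to a double bond, and O1-C2 rises to a double bond in carbon dioxide.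

The forecaster argued that two ring bonds would have to be weakened at once. The forecaster judged that the barrier would come from balancing this cost against the gains from the ring and from carbon dioxide. For the lengths, the polarity of the two breaking bonds was thought to decide the matter. The forecaster reasoned that C9-O1 would be the more polar and weaker bond within the ring. Partial positive charge on C9 should be well stabilised by its two alkyl groups as O1 departs. The oxygen should therefore leave early, and the ring should open toward a charge-separated arrangement. The forecaster thought that C5-C2 would trail as the less polar and more covalent bond. C9-O1 was expected to be stretched considerably further than C5-C2. The forecaster concluded that the transition state would be central, about midway along the path.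

The calculation now takes these items in turn, beginning with the geometry. The ring carbon-carbon bond opens from C5-C2 at 1.53 Å at the reactant end of the path to C5-C2 at 1.76 Å at the transition state. The forecast of 1.85 Å for C5-C2 came out 0.09 Å too long, which counts as a hit. The other ring bond, the carbon-oxygen one, goes from C9-O1 at 1.49 Å at the reactant end of the path to C9-O1 at 2.22 Å at the transition state. The forecast of 2.10 Å for C9-O1 came out 0.12 Å too short, which counts as a hit.

A further measure comes next: the bond orders are of Wiberg's kind, in the IAO basis and the charges are IAO charges, at B3LYP-D3(BJ)/def2-SVP. On the two breaking bonds the optimised structure has C5-C2 with a bond order of 0.60 at the transition state and C9-O1 with a bond order of 0.16. The two bonds bound for double-bond character carry C5-C9 with a bond order of 1.23 and O1-C2 with a bond order of 1.48. Turning to progress, C5-C2 stands at 37% of its change in bond order, and C9-O1 stands at 82% of its change in bond order. On average the two breaking bonds stand at 60% of their change in bond order. Now the position along the path: the blind forecast that the transition state would be central holds: the transition state is central. As for the sequence of the two ruptures, along the path C5-C2 lags behind C9-O1. The path runs in one stage.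

The charges come next, atom by atom. The ring oxygen goes from a charge of -0.38 e on O1 at the reactant end of the path to a charge of -0.55 e on O1 at the transition state. The methylene carbon goes from a charge of -0.34 e on C5 at the reactant end of the path to a charge of -0.38 e on C5 at the transition state.

Energy is the last question. Energies are given in electronic energy at ωB97M-V/def2-TZVP//B3LYP-D3(BJ)/def2-SVP in the gas phase, unless something else is named, and a barrier is counted from the minimum at the reactant end of the path. Over the whole step the calculation arrives at a reaction energy in electronic energy between the minima at the two ends of the path at ωB97M-V/def2-TZVP//B3LYP-D3(BJ)/def2-SVP in the gas phase that comes to -6.9 kcal/mol. Four shifts of the barrier come next, taken one by one. With the first of these, going from the gas phase to a conductor-like polarizable continuum model of toluene at B3LYP-D3(BJ)/def2-SVP, in electronic energy, lowers the barrier, counted from the reactant at its lowest located minimum, by 2.1 kcal/mol. With the second, going from the gas phase to the SMD (solvation model based on density) continuum model of toluene at B3LYP-D3(BJ)/def2-SVP, in electronic energy, lowers the barrier, counted from the reactant at its lowest located minimum, by 1.6 kcal/mol. With the third, going from the gas phase to a conductor-like polarizable continuum model of acetonitrile at B3LYP-D3(BJ)/def2-SVP, in electronic energy, lowers the barrier, counted from the reactant at its lowest located minimum, by 4.2 kcal/mol. With the fourth, going from the gas phase to the SMD (solvation model based on density) continuum model of acetonitrile at B3LYP-D3(BJ)/def2-SVP, in electronic energy, lowers the barrier, counted from the reactant at its lowest located minimum, by 3.7 kcal/mol. The height of the barrier is the last thing to settle. With the saddle point and the minima on both sides kept as optimised at B3LYP-D3(BJ)/def2-SVP, the barrier in electronic energy above the minimum at the reactant end of the path in the gas phase comes to 32.6 kcal/mol at B3LYP-D3(BJ)/def2-SVP, 29.4 kcal/mol at B3LYP-D3(BJ)/def2-TZVP, 37.3 kcal/mol at M06-2X/6-311+G(d,p), 34.9 kcal/mol at PBE0-D3(BJ)/def2-TZVP and 37.4 kcal/mol at ωB97M-V/def2-TZVP. The blind forecast of 38.0 kcal/mol for the barrier in electronic energy above the minimum at the reactant end of the path at ωB97M-V/def2-TZVP//B3LYP-D3(BJ)/def2-SVP in the gas phase came out 0.6 kcal/mol too high, which counts as a hit.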